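`[H]/N=C/[C:3](C)=[C:7](/[OH:2])[C:1](N)=O`

The bonds to make and break run among C1, C3 and C7 in `[H]/N=C/[C:3](C)=[C:7](/[OH:2])[C:1](N)=O>>[H]/N=C/[C:3](C)([C:1](N)=O)/[C-:7]=[O+:2]/[H]`. In this step, as in every member of its class, a carbon-carbon bond forms, a carbon-carbon bond breaks, a carbon-oxygen single bond becomes a double bond and a carbon-carbon double bond becomes a single bond; the members are steps that start from one molecule, all from a public data set and recomputed here. Of a structure only the changing bonds, and which of them have an atom in common, decide on membership; 10 non-hydrogen atoms is the largest member's size.

The reactant is an open-chain enol with no ring in it: C3 and C7 share the carbon-carbon double bond. C3 bears a methyl group and the carbon of an imine, and that imine carbon carries one hydrogen and a double bond to a nitrogen that has a hydrogen of its own. C7 bears the hydroxyl oxygen O2 and C1. C1 is the carbonyl carbon of a primary amide, with its own oxygen and its amino nitrogen.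

By label: C1-C3 forms, a new bond from the amide carbon to the other end of the double bond. C7-C1 breaks. C7-O2 rises to a double bond. C7-C3 drops to a single bond. At the saddle point C1, C3 and C7 form a three-membered ring, with O2 outside it.

New in the product: C3 has four carbon neighbours, namely the methyl carbon, the imine carbon, C1 and C7. C7 has two neighbours, C3 and O2, and a formal negative charge. O2 bears its hydrogen and a formal positive charge.

Both barriers count from the minimum at the reactant end of the path, at B3LYP-D3(BJ)/def2-SVP in the gas phase, with geometries and harmonic frequencies of that level; in this class one molecule passes through the saddle point. The zero-point energy is the vibrational energy left at absolute zero; the saddle point's share less the starting point's is added to the electronic barrier. A correction of -1.8 kcal/mol leads from this step's barrier of 67.2 kcal/mol in electronic energy to 65.4 kcal/mol with zero-point energy. In the 65 steps counted for this class the median correction is -1.9 kcal/mol, four in five from -2.5 kcal/mol to -1.4 kcal/mol; this step's correction lies inside that range. An estimate for a further step of the class: its electronic barrier with 1.9 kcal/mol taken off, give or take 0.6 kcal/mol; at least four counted steps in five bear that out. The rule's answer for this step is 65.3 kcal/mol, the calculated barrier 65.4 kcal/mol; they part by 0.1 kcal/mol: inside the margin.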